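`O=C1C[N:2]=[CH:9]O1`

Three atoms carry the hydrogen shift here: N2, C9 and H9, and at the saddle point they close a ring of three. I start from `O=C1C[N:2]=[CH:9]O1`. C9 sits between N2 and the ring oxygen, and it holds H9. N2 is joined to C9 by a double bond as drawn. Beyond N2 comes a methylene group, then the carbonyl carbon, then the ring oxygen again. That makes a ring of five atoms in the drawn molecule.

Now the product, `O=C1C[NH:2][C-:9]=[O+]1`. The former H9 stands on N2. C9 has no hydrogen left and bears a formal negative charge. The ring oxygen bears a formal positive charge and is drawn with a double bond to C9. I commit to the bookkeeping. C9-H9 breaks. N2-H9 forms. N2-C9 drops to a single bond. One hydrogen moves from one atom to its direct neighbour, and nothing leaves the molecule.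

The saddle point and both minima were optimised at B3LYP-D3(BJ)/def2-SVP, in the gas phase. The other levels are single points on those structures.

Two things are open. How high is the barrier for this hydrogen shift? And how far apart are the numbers when the level is changed?

I need a convention before I take up any energy: unless something else is named, an energy here is an electronic energy at B3LYP-D3(BJ)/def2-SVP in the gas phase, and a barrier is counted from the minimum at the reactant end of the path.

The barrier comes next, level by level. In the calculation, with the saddle point and the minima on both sides kept as optimised at B3LYP-D3(BJ)/def2-SVP, the barrier in electronic energy above the minimum at the reactant end of the path in the gas phase comes to 75.5 kcal/mol at B3LYP-D3(BJ)/def2-SVP, 74.8 kcal/mol at M06-2X/def2-TZVP and 73.6 kcal/mol at ωB97M-V/def2-TZVP.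

Then the reaction energies, in the same order of levels. The geometry's own level gives a reaction energy of 27.9 kcal/mol in electronic energy between the minima at the two ends of the path at B3LYP-D3(BJ)/def2-SVP in the gas phase. Next I have a reaction energy of 27.4 kcal/mol in electronic energy between the minima at the two ends of the path at M06-2X/def2-TZVP//B3LYP-D3(BJ)/def2-SVP in the gas phase. The third value is a reaction energy of 26.4 kcal/mol in electronic energy between the minima at the two ends of the path at ωB97M-V/def2-TZVP//B3LYP-D3(BJ)/def2-SVP in the gas phase.

Now the shifts of the barrier against the geometry's own level. For the second level, going from B3LYP-D3(BJ)/def2-SVP to M06-2X/def2-TZVP//B3LYP-D3(BJ)/def2-SVP, in electronic energy in the gas phase, moves the barrier, counted from the minimum at the reactant end of the path, by 0.7 kcal/mol, which counts as about the same. For the third, going from B3LYP-D3(BJ)/def2-SVP to ωB97M-V/def2-TZVP//B3LYP-D3(BJ)/def2-SVP, in electronic energy in the gas phase, lowers the barrier, counted from the minimum at the reactant end of the path, by 2.0 kcal/mol.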